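`C=C/[CH:6]=[N+:8](/C)[O-:2].FC(F)[C:4](C(F)(F)F)=[O:3]`

The dipole carries a vinyl group on C6, which also bears one hydrogen. N8, next to it, carries a methyl group and a formal positive charge, and O2, bonded to N8, carries a formal negative charge. C6, N8 and O2 make up the three-atom unit that reacts, with the double bond drawn between C6 and N8. In the other partner, C4 is the carbonyl carbon, doubly bonded to O3, and it bears a difluoromethyl group and a trifluoromethyl group. Written out, the reaction is `C=C/[CH:6]=[N+:8](/C)[O-:2].FC(F)[C:4](C(F)(F)F)=[O:3]>>C=C[C@@H:6]1[N:8](C)[O:2][C@:4](C(F)F)(C(F)(F)F)[O:3]1`. As drawn, from left to right, this step is a 1,3-dipolar cycloaddition of a nitrone to a carbonyl group.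

Reading the two sides against each other, two bonds form: C6-O3 and O2-C4. C6-N8 drops to a single bond, and O3-C4 drops to a single bond. O2 stays attached to N8, and the vinyl group stays on C6 with its double bond drawn unchanged. The methyl group stays on N8, and both fluorinated groups stay on C4, which ends up with four single bonds. The product, `C=C[C@H]1O[C@@](C(F)F)(C(F)(F)F)ON1C`, holds a five-membered ring with two oxygen atoms and one nitrogen atom.

The drawing leaves open how high the barrier is and where the transition state lies. Unless something else is named, an energy here is an electronic energy at B3LYP-D3(BJ)/def2-SVP in the gas phase, and a barrier is counted from the complex of the two partners. By bond order is meant the Wiberg bond order in the IAO basis. The shape of the transition state is endo. The path has a single stage.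

The atoms to look at on the path are O2 and C4, joined in one new bond, and C6 and O3, joined in the other. On the path, 26% into the stretch of the path in which the bonds change, the electronic energy at B3LYP-D3(BJ)/def2-SVP in the gas phase stands at 5.1 kcal/mol above the complex of the two partners; C6-O3 is 2.48 Å long (bond order 0.07), O2-C4 is 2.03 Å long (0.26). How high is the barrier? The calculation gives a 13.7 kcal/mol barrier in electronic energy above the complex of the two partners at B3LYP-D3(BJ)/def2-SVP in the gas phase. Beside it stands a 10.3 kcal/mol barrier in electronic energy above the complex of the two partners at ωB97M-V/def2-TZVP//B3LYP-D3(BJ)/def2-SVP in the gas phase. How far have the two forming bonds changed at the transition state? In the calculation, the two forming bonds have made 51% of their change in bond order at the transition state, on average: by that measure (under 40% early, over 60% late) it is central; where it lies on the way, in per cent of the stretch, is another measure. Where does the transition state lie on the path? As computed, the transition state lies at 66% of the stretch of the path in which the bonds change. The labels to read there are C6-O3 and O2-C4. At this point, 66% into the stretch of the path in which the bonds change, the electronic energy at B3LYP-D3(BJ)/def2-SVP in the gas phase stands at 13.7 kcal/mol above the complex of the two partners; C6-O3 is 2.01 Å long (bond order 0.34), O2-C4 is 1.65 Å long (0.64). The point at 66% of that stretch is not the path's end: its energy stands 14.7 kcal/mol above the minimum at the product end of the path. The calculation finds a reaction energy in electronic energy between the minima at the two ends of the path at B3LYP-D3(BJ)/def2-SVP in the gas phase that comes to -1.0 kcal/mol. For steps of this kind the more reliable ωB97M-V/def2-TZVP puts the reaction energy about 7 kcal/mol lower than B3LYP-D3(BJ)/def2-SVP does, which would make it about -8 kcal/mol for this step.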